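Which bonds have to change in `CC(=O)[N-:3][N+:8](C)=[CH2:5].Cl[C:7]#[CH:2]>>CC(=O)[N:3]1[N:8](C)[CH2:5][C:7](Cl)=[CH:2]1`, and at which atoms?

As drawn, from left to right, this step is a 1,3-dipolar cycloaddition of an azomethine imine to an alkyne.

Two bonds have to be made, C5-C7 and N3-C2, and two bonds already present change their order, C5-N8 and C7-C2. No bond breaks outright in this step.

Take the two molecules in turn. The azomethine imine `[CH2:5]=[N+:8](C)[N-:3]C(C)=O` is built on the chain N3, N8, C5. N3 carries the formal negative charge and is bonded to the carbonyl carbon of an acetyl group. N8 carries the formal positive charge and bears a methyl group. C5 is a methylene end, joined to N8 by a double bond. The formal charges on the two nitrogens cancel, so the molecule is neutral overall.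

The alkyne `[CH:2]#[C:7]Cl` has two carbons joined by a triple bond. C7 bears the chlorine, and C2 bears a hydrogen.

The two ends of the chain pair with the two ends of the alkyne. C5 bonds to C7, the carbon with the chlorine, and N3 bonds to C2, the carbon with the hydrogen. Meanwhile C5-N8 drops to a single bond, and C7-C2 drops to a double bond.

The product `CC(=O)[N:3]1[CH:2]=[C:7](Cl)[CH2:5][N:8]1C` has a new five-membered ring of N3, N8, C5, C7 and C2, and it has no formal charges. In that ring, N3 bears the acetyl group and N8 the methyl group, C5 is a methylene carbon, and the one double bond joins C7, with its chlorine, to C2, with its hydrogen.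

Both barriers count from the separated molecules, at B3LYP-D3(BJ)/def2-SVP in the gas phase, with geometries and harmonic frequencies of that level; in this class two molecules meet at the saddle point.

Vibrations keep half a quantum each even at absolute zero: the zero-point energy; its change on the way to the saddle point goes into the barrier.

6.9 kcal/mol in electronic energy, 7.7 kcal/mol with zero-point energy: a correction of +0.8 kcal/mol.

54 reactions counted for the class: a median correction of +1.0 kcal/mol, four in five between +0.7 kcal/mol and +1.2 kcal/mol.

A margin of 0.3 kcal/mol around the electronic barrier plus 1.0 kcal/mol took in at least four in five of these reactions: keep it for a further reaction.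

6.9 kcal/mol plus 1.0 kcal/mol makes 7.9 kcal/mol; computed: 7.7 kcal/mol; the gap, 0.2 kcal/mol, lies inside the margin.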